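I look over the forecaster's shoulder. The forecaster thought of a hydroxyl group handed from one end of a three-carbon frame to the other.

I check the drawing myself. The reactant is `C[C:5](N)([OH:7])/[C:3](C)=[CH:9]/O`. The product is `C/[C:5](N)=[C:3](/C)[CH:9](O)[OH:7]`. C5 carries a methyl group, an amino group and the hydroxyl oxygen O7. C9 carries a hydroxyl group of its own. C3 sits between them and bears a methyl group. C5-O7 breaks. C9-O7 forms. C3-C5 rises to a double bond. C9-C3 drops to a single bond. The reacting atoms are C5, C3, C9 and O7, so they make a ring of four atoms at the saddle point.

Now the forecaster's reasoning. The forecaster reasoned that the nitrogen lone pair should steady positive charge growing on C5 as the old bond stretches. It reasoned that O7 would look like hydroxide at the saddle point. The forecaster judged that this would make the old bond easier to break than on a plain alkyl carbon. The forecaster thought that the hydroxyl on C9 would make C9 a reluctant partner for the incoming oxygen. It thought that C9 could accept the oxygen once charge had separated. The forecaster judged that a four-centre shift of this kind should be costly even with such help, so it expected a barrier to suit that. The forecaster expected the breaking bond to be long and the forming bond to be longer than it. It pictured O7 roughly between the two carbons, so it expected a central transition state.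

I move on. Next, the geometry from the calculation. The saddle point has lengths of 2.35 Å for C5-O7 and 2.29 Å for C9-O7 at the transition state. The guess that the forming bond would be longer than the breaking bond does not hold.

How far has each bond changed there? A word on definitions: the bond orders are of Wiberg's kind, in the IAO basis and the charges are IAO charges, at B3LYP-D3(BJ)/def2-SVP on the data set's geometries. On the oxygen's two bonds: C5-O7 stands at 76% of its change in bond order at the transition state, and C9-O7 stands at 27% of its change in bond order. In the calculation on average the two forming and breaking bonds stand at 51% of their change in bond order. The carbon frame shows a C3-C5 bond order of 1.30 and a C9-C3 bond order of 1.42. The charges come out as -0.87 e on O7, 0.27 e on C5 and 0.20 e on C9.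

Now I need energies. The convention: what follows is electronic energy at B3LYP-D3/TZVP in the gas phase wherever nothing else is named, with each barrier counted from the reactant as the data set optimised it on its own. Bond orders and charges are ours, at B3LYP-D3(BJ)/def2-SVP on the geometries of the RGD1 data set; the energies are that set's own, at B3LYP-D3/TZVP; the set assigned the saddle point to this reaction with a trained classifier, and it reports no path followed from it at a DFT level. The data set lists this step in the opposite direction: the side told here as the reactant is the one that it lists as the product, and the barrier told here is counted from the data set's own energies of the saddle point and of that side.

How high is the climb? The calculation gives a barrier of 42.5 kcal/mol in electronic energy at B3LYP-D3/TZVP in the gas phase (above the reactant as the data set optimised it on its own). Between the two sides it gives a reaction energy of -3.6 kcal/mol in electronic energy at B3LYP-D3/TZVP in the gas phase (between the molecules of the two sides, each as the data set optimised it on its own). For the way back it gives a reverse barrier of 46.1 kcal/mol in electronic energy at B3LYP-D3/TZVP in the gas phase (above the product as the data set optimised it on its own).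

Item by item, then. On the barrier: the blind forecast of 36.0 kcal/mol for the barrier in electronic energy at B3LYP-D3/TZVP in the gas phase (above the reactant as the data set optimised it on its own) came out 6.5 kcal/mol too low. On the breaking bond: the blind forecast of 2.05 Å for C5-O7 at the transition state came out 0.30 Å too short. On the forming bond: the forecast of 2.15 Å for C9-O7 came out 0.14 Å too short, which counts as a hit. On the look of the saddle point: the blind forecast that the transition state would be central holds: the transition state is central.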